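Which end of the double bond in `C=C(Br)C(=O)OC` takes the oxygen of `CC#[N+][O-]`? The chain `C[C:5]#[N+:8][O-:2]` has a methyl group on C5, a triple bond from C5 to a positively charged N8, and a negatively charged O2 on N8. Its two ends, C5 and O2, are the atoms that take up new bonds. The other molecule, `COC(=O)[C:1](Br)=[CH2:3]`, has a double bond between C1, which bears the bromine and the ester group, and C3, a methylene end. There are two ways to pair these four atoms.

In the substituted carbon at oxygen path, `C[C:5]#[N+:8][O-:2].COC(=O)[C:1](Br)=[CH2:3]>>COC(=O)[C@@:1]1(Br)[O:2][N:8]=[C:5](C)[CH2:3]1`, the new bonds are C5-C3 and O2-C1. The ring of the product `COC(=O)[C@]1(Br)CC(C)=NO1` then carries bromine and ester on the carbon bound to oxygen. In the substituted carbon at carbon path, `C[C:5]#[N+:8][O-:2].COC(=O)[C:1](Br)=[CH2:3]>>COC(=O)[C@:1]1(Br)[C:5](C)=[N:8][O:2][CH2:3]1`, the new bonds are C5-C1 and O2-C3. The ring of `COC(=O)[C@@:1]1(Br)[CH2:3][O:2][N:8]=[C:5]1C` carries bromine and ester on the carbon bound to C5, and the methylene end is bound to O2. Both products are rings of five atoms, built from C1, C3, C5, N8 and O2. In both, C1-C3 drops to a single bond and C5-N8 goes from a triple to a double bond.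

Three questions stand open. How far have the new bonds come at each transition state? How high is each barrier? Where do the two transition states differ?

By bond order is meant the Wiberg bond order in the IAO basis, by charge the IAO charge, at B3LYP-D3(BJ)/def2-SVP. In both transition states the ester carbonyl group is s-cis to the reacting C1-C3 double bond, and in each the reacting atoms form a ring of five atoms. For the pairing that joins O2 to C1, the optimised saddle point shows 2.11 Å for C5-C3 and 2.46 Å for O2-C1 at the transition state of the substituted carbon at oxygen path. At the transition state of the substituted carbon at oxygen path, O2-C1 is less advanced than C5-C3. For the pairing that joins O2 to C3, the optimised saddle point shows 2.25 Å for C5-C1 and 2.11 Å for O2-C3 at the transition state of the substituted carbon at carbon path. On the position of these saddle points along the reaction, the transition state is early in both paths.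

Now the energies. Unless something else is named, an energy here is an electronic energy at ωB97M-V/def2-TZVP on geometries from B3LYP-D3(BJ)/def2-SVP in the gas phase, and a barrier is counted from the separated molecules. For the two paths, the calculation finds that the barrier in electronic energy above the separated molecules at ωB97M-V/def2-TZVP//B3LYP-D3(BJ)/def2-SVP in the gas phase on the substituted carbon at carbon path, 11.1 kcal/mol, and that on the substituted carbon at oxygen path, 11.1 kcal/mol, are about the same. Set side by side, the barrier in electronic energy above the separated molecules at ωB97M-V/def2-TZVP//B3LYP-D3(BJ)/def2-SVP in the gas phase of the substituted carbon at oxygen path and that of the substituted carbon at carbon path lie 0.0 kcal/mol apart, which counts as about the same. On this basis, the substituted carbon at carbon path and the substituted carbon at oxygen path lie too close to name a winner.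

How do the two reaction energies compare? The reaction energy in electronic energy between the separate, relaxed molecules of the two sides at ωB97M-V/def2-TZVP//B3LYP-D3(BJ)/def2-SVP in the gas phase on the substituted carbon at oxygen path, -50.1 kcal/mol, is lower than that on the substituted carbon at carbon path, -46.7 kcal/mol.

Where do the two saddle points differ at the reacting atoms? Start with the carbon of the chain: the charge on C5 at the transition state of the substituted carbon at oxygen path, 0.05 e, is more negative than that at the transition state of the substituted carbon at carbon path, 0.08 e. At the oxygen of the chain, the charge on O2 at the transition state of the substituted carbon at carbon path, -0.30 e, and that at the transition state of the substituted carbon at oxygen path, -0.31 e, are about the same. The two carbons of the former double bond carry charges of their own. The optimised structure for the oxygen-to-C1 pairing has C3 with a charge of -0.28 e at the transition state of the substituted carbon at oxygen path beside C1 with a charge of -0.10 e. The other saddle point has C1 with a charge of -0.15 e at the transition state of the substituted carbon at carbon path beside C3 with a charge of -0.20 e.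

One comparison remains, from the method that supplied the geometries: the barrier in electronic energy above the separated molecules at B3LYP-D3(BJ)/def2-SVP in the gas phase on the substituted carbon at carbon path, 7.1 kcal/mol, is higher than that on the substituted carbon at oxygen path, 6.0 kcal/mol.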